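Look first at what is drawn, and start with `CC(=O)[N-:1][N+:8](C)=[CH2:3]`. N1 carries an acetyl group and a formal negative charge, N8 carries a methyl group and a formal positive charge, and C3 is a bare methylene end joined to N8 by a double bond. Now look at the second molecule, `C1CC1[C:5]#[CH:6]`. It is a terminal alkyne: C6 bears only its hydrogen, and C5 bears the cyclopropyl group.

What has to happen? C3 and N1 must each bond to one alkyne carbon, C3-N8 drops to a single bond, and C5-C6 drops to a double bond. Either way a five-membered ring results, with both nitrogens in it. There are two ways to pair the ends, and that is your fork. In the substituted carbon at carbon path, `CC(=O)[N-:1][N+:8](C)=[CH2:3].C1CC1[C:5]#[CH:6]>>CC(=O)[N:1]1[N:8](C)[CH2:3][C:5](C2CC2)=[CH:6]1`, C3-C5 forms and N1-C6 forms. In the substituted carbon at nitrogen path, `CC(=O)[N-:1][N+:8](C)=[CH2:3].C1CC1[C:5]#[CH:6]>>CC(=O)[N:1]1[N:8](C)[CH2:3][CH:6]=[C:5]1C1CC1`, C3-C6 forms and N1-C5 forms. The products are `CC(=O)N1C=C(C2CC2)CN1C` and `CC(=O)N1C(C2CC2)=CCN1C`.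

Which way would you bet from the structures alone? Here is what a forecaster expected. The forecaster reasoned that the cyclopropyl ring on C5 would act as a mild donor and push electron density onto the triple bond. It thought that C6 would then carry the larger coefficient in the filled orbital of the alkyne. It reasoned that the empty orbital of the other molecule would be concentrated on C3. That pairing should put C6 onto C3 and leave C5 to bond with N1. The forecaster argued that C3 as a bare methylene end could approach the unsubstituted alkyne carbon closely. The forecaster judged that neither effect would be large. The forecaster expected that the substituted carbon at nitrogen path would have the lower barrier and that a clear gap would separate the two paths.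

For every energy from here on, barriers are counted from the separated molecules; unless something else is named they are given in electronic energy, in the gas phase, at ωB97M-V/def2-TZVP//B3LYP-D3(BJ)/def2-SVP. The blind forecast that the substituted carbon at nitrogen path would have the lower barrier holds: the barrier in electronic energy above the separated molecules at ωB97M-V/def2-TZVP//B3LYP-D3(BJ)/def2-SVP in the gas phase on the substituted carbon at nitrogen path, 10.5 kcal/mol, is lower than that on the substituted carbon at carbon path, 14.1 kcal/mol. On the size of the separation, the blind forecast of 2.5 kcal/mol for the gap by which the substituted carbon at nitrogen path would lie below the other, both barriers taken in electronic energy above the separated molecules at ωB97M-V/def2-TZVP//B3LYP-D3(BJ)/def2-SVP in the gas phase, came out 1.1 kcal/mol too small, which counts as a hit.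

Now follow each path to its transition state. You need one definition for this: by bond order is meant the Wiberg bond order in the IAO basis, at B3LYP-D3(BJ)/def2-SVP. Start with the path that joins C3 to C5. There, C3-C5 has covered 28% of the way to its product bond order at the transition state of the substituted carbon at carbon path, and N1-C6 has covered 22% of the way to its product bond order. Now move to the path that joins C3 to C6. Here, C3-C6 has covered 36% of the way to its product bond order at the transition state of the substituted carbon at nitrogen path, and N1-C5 has covered 16% of the way to its product bond order.

What does the calculation make of the fork? The substituted carbon at nitrogen path is favoured over the substituted carbon at carbon path, of the paths computed, and the barrier in electronic energy above the separated molecules at ωB97M-V/def2-TZVP//B3LYP-D3(BJ)/def2-SVP in the gas phase of the substituted carbon at nitrogen path lies 3.6 kcal/mol below that of the substituted carbon at carbon path.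

What sets the two transition states apart? Take one question at a time. Where on the path do they stand? The transition state is early in both paths. How far have the forming bonds come overall? The mean share of their change in bond order that the two forming bonds have made at the transition state of the substituted carbon at carbon path, 25%, and that at the transition state of the substituted carbon at nitrogen path, 26%, are about the same. And the balance between the two forming bonds in each? The synchronicity at the transition state of the substituted carbon at carbon path, 0.88, is larger than that at the transition state of the substituted carbon at nitrogen path, 0.62. Within the second path, C3-C6 is further along than N1-C5 at the transition state of the substituted carbon at nitrogen path.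

What about the two products? The reaction energy in electronic energy between the separate, relaxed molecules of the two sides at ωB97M-V/def2-TZVP//B3LYP-D3(BJ)/def2-SVP in the gas phase on the substituted carbon at carbon path, -62.7 kcal/mol, and that on the substituted carbon at nitrogen path, -62.7 kcal/mol, are about the same.

A second pair of barriers stands beside these: the barrier in electronic energy above the separated molecules at B3LYP-D3(BJ)/def2-SVP in the gas phase on the substituted carbon at nitrogen path, 5.8 kcal/mol, is lower than that on the substituted carbon at carbon path, 9.3 kcal/mol.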